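In `Cc1cc(O[Si](C)(C)C)c[n:3][c:2]1[N:6]=[N+:4]=[N-:1]>>Cc1cc(O[Si](C)(C)C)c[n:3]2[c:2]1[n:6][n:4][n:1]2`, one bond has to be made, N3-N1, and none is drawn as broken. N3 is the ring nitrogen bonded to C2, C2 carries the azide chain through N6, and N1 is the terminal nitrogen of that chain, joined to N4. The product as drawn has a five-membered ring fused to the six-membered ring, while the methyl group and the trimethylsilyloxy group stay where they were. The step drawn here, read from left to right, is an azide-tetrazole ring closure.

How high is the saddle point that separates the two ends? How far does that height move when one kind of energy takes the place of another, when other levels are applied to the same geometries, and when a continuum medium surrounds the molecule? And where does the path end relative to its start?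

The setting, unless another is named: electronic energy, ωB97M-V/def2-TZVP//B3LYP-D3(BJ)/def2-SVP, the gas phase, with a barrier measured from the reactant at its lowest located minimum. Starting from the bare electronic energy, the calculation places the saddle point at a 19.8 kcal/mol barrier above the reactant at its lowest located minimum, in electronic energy at ωB97M-V/def2-TZVP//B3LYP-D3(BJ)/def2-SVP in the gas phase. Zero-point energy comes next, and the step then shows a 19.2 kcal/mol barrier above the reactant at its lowest located minimum, in electronic energy with zero-point energy at ωB97M-V/def2-TZVP//B3LYP-D3(BJ)/def2-SVP in the gas phase. In enthalpy, the step has an 18.7 kcal/mol barrier above the reactant at its lowest located minimum, in enthalpy at ωB97M-V/def2-TZVP//B3LYP-D3(BJ)/def2-SVP in the gas phase.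

The free energy of activation is the Gibbs free-energy difference between the saddle point and the reactant, the quantity that enters a rate expression and contains both the enthalpy and an entropy term. The harmonic treatment gives a 20.1 kcal/mol barrier above the reactant at its lowest located minimum, in free energy (harmonic, 1 atm) at ωB97M-V/def2-TZVP//B3LYP-D3(BJ)/def2-SVP in the gas phase. Handling the low modes after Grimme gives a 19.9 kcal/mol barrier above the reactant at its lowest located minimum, in free energy (low modes after Grimme, 1 atm) at ωB97M-V/def2-TZVP//B3LYP-D3(BJ)/def2-SVP in the gas phase. A change of standard state brings a 19.9 kcal/mol barrier above the reactant at its lowest located minimum, in free energy (low modes after Grimme, 1 M) at ωB97M-V/def2-TZVP//B3LYP-D3(BJ)/def2-SVP in the gas phase.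

The next question concerns the level of theory, on unchanged structures. Keeping the structures of the saddle point and of the minima on both sides as B3LYP-D3(BJ)/def2-SVP gave them, the barrier in electronic energy above the reactant at its lowest located minimum in the gas phase is 20.2 kcal/mol at B3LYP-D3(BJ)/def2-SVP, 22.3 kcal/mol at M06-2X/6-311+G(d,p), 21.5 kcal/mol at ωB97X-D/def2-TZVP and 19.8 kcal/mol at ωB97M-V/def2-TZVP.

The medium comes last. With one continuum around the molecule, the barrier, counted from the reactant at its lowest located minimum, falls by 2.1 kcal/mol on the way from the gas phase into the SMD (solvation model based on density) continuum model of acetonitrile, at B3LYP-D3(BJ)/def2-SVP, in electronic energy. With another, the barrier, counted from the reactant at its lowest located minimum, falls by 1.3 kcal/mol on the way from the gas phase into the SMD (solvation model based on density) continuum model of toluene, at B3LYP-D3(BJ)/def2-SVP, in electronic energy.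

The step has a reaction energy of -5.9 kcal/mol between the minima at the two ends of the path, in electronic energy at ωB97M-V/def2-TZVP//B3LYP-D3(BJ)/def2-SVP in the gas phase.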